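Seeing `c1c[c:7](c(nc1)NC(=O)Nc1cc(C(F)(F)F)cc(C(F)(F)F)c1)[O-:3].C=C[CH2:2][Br:8]>>c1(C(F)(F)F)cc(cc(NC(=O)Nc2nccc[c:7]2[O:3][CH2:2]C=C)c1)C(F)(F)F.[Br-:8]`, the forecaster thought that the anionic oxygen O3 would attack the allylic carbon C2 and expel bromide. What happens here is a halide displacement at carbon by an aryloxide.

Now ask yourself: how good a nucleophile is O3? The forecaster reasoned that its charge would be spread into the pyridine ring. It also expected the neighbouring urea nitrogen-hydrogen group to stabilise O3, and the ring with two trifluoromethyl groups should make that urea an especially good donor. O3 would have to give up part of this stabilisation to attack, so the forecaster judged it a much weaker nucleophile than a simple alkoxide.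

What pulls the other way? The adjacent vinyl group should overlap with the p-type orbital at C2 in the transition state, and bromide should be a good leaving group. The forecaster assumed that entropy would change little between the bound partners and the transition state, so the free energy barrier should stay close to the electronic one. From all this the forecaster inferred a value for the barrier.

And the two changing bonds? The forecaster reasoned that the reaction would release energy, and it pictured a transition state between central and slightly early. It guessed a length for each bond there, with C2-Br8 stretched and O3-C2 well beyond its final length.

Now you can put all of that beside the calculation. A neural network potential named OrbMol v2 produced both geometries and energies. Barriers count from the complex of both partners, in gas-phase free energy (298 K and 1 atm, low modes after Grimme), if nothing else is said.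

How high is the climb, then? The calculation yields a barrier of 16.4 kcal/mol. The blind forecast of 13.0 kcal/mol for the barrier was 3.4 kcal/mol too low. A single initial conformer lies behind the barrier.

Next, look at the bonds themselves. GFN2-xTB supplied the Wiberg bond orders and the charges. What does the saddle point look like in these terms? It carries O3-C2 with a bond order of 0.29 at the saddle and C2-Br8 with a bond order of 0.48. Beside them stands C7-O3 with a bond order of 1.27. And where does the charge go? The substrate has given up charge at the saddle point, and the allyl bromide has taken up charge at the transition state.

Turn to the lengths, beginning with the bond to bromine. The allyl bromide has C2-Br8 at 1.97 Å at the reactant end. Then comes C2-Br8 at 2.43 Å in the transition state. The forecast of 2.36 Å for C2-Br8 proved 0.07 Å too short.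

What about the bond to oxygen? The product has an O3-C2 length of 1.45 Å at the product end. Against it you can set O3-C2 at 2.04 Å at the saddle. The forecast of 2.03 Å for O3-C2 came out 0.01 Å too short. The potential approximates ωB97M-V with def2-TZVPD.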